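`[Cu:3]<-1(<-[CH:1](=[CH2:2]1)COc1c(cc(cc1)Cl)C(c1cccnc1)=O)([B:5]1OCCO1)<-[C:4]1N(c2c(cccc2C)C)C=CN1c1c(C)cccc1C`

A full answer opens with what both sides share: the carbene on Cu3, the chlorinated aryl ketone with its pyridine ring, and the ethylene glycol ring on B5. The step is `[Cu:3]<-1(<-[CH:1](=[CH2:2]1)COc1c(cc(cc1)Cl)C(c1cccnc1)=O)([B:5]1OCCO1)<-[C:4]1N(c2c(cccc2C)C)C=CN1c1c(C)cccc1C>>[Cu:3](<-[C:4]1N(C=CN1c1c(cccc1C)C)c1c(C)cccc1C)[C@@H:1](COc1c(cc(Cl)cc1)C(=O)c1cnccc1)[CH2:2][B:5]1OCCO1`. The drawing shows an insertion of an alkene into a copper-boron bond that leaves copper on the inner carbon. An arrow in the drawing marks a ligand atom that lends electrons to the metal, and arrows from neighbouring carbons stand for one side-on hold. At the start Cu3 bears a dixylyl imidazolylidene carbene and a boryl group. As drawn, C2-B5 forms, and Cu3-B5 and Cu3-C2 break. The drawing set the direction of addition, the calculation did not find it, and the direction with Cu3 on C2 is not covered here. This is a single step of the cycle, from a complex treated as formed. No other reactive group of the molecule was examined. The energies and structures were taken from a neural network potential, OrbMol v2; OrbMol v2 approximates ωB97M-V/def2-TZVPD, and a small network trained at this level on similar steps corrected both geometries and energies. All three points were computed as singlets.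

The forecaster saw the drawing, the kind of step, the method and a note on the starting form, and no number. The forecaster judged the boryl group a very strong electron donor and the carbene a firm, fairly unhindered donor opposite the reacting site, with xylyl rings that shielded copper without crowding the reacting atoms in their plane. It reasoned that the empty orbital on B5 could take up the alkene's electrons as the alkene leaned toward C2, and it judged the step easy, with boron acting as nucleophile and acceptor at once. It expected the unhindered terminal C2 to take boron while the substituted C1 stayed on copper, with the electron-withdrawing aryloxymethyl group helping to stabilise the developing copper-carbon bond and the compact boryl group adding little steric cost. It reasoned that a count from the bound alkene complex left no attachment energy to offset the barrier and that some side-on hold had to be given up as the alkene rotated into the plane, and it settled on a modest barrier. It judged the overall change strongly downhill, as a weak copper-boron bond and a carbon-carbon pi bond gave way to strong boron-carbon and copper-carbon sigma bonds, with a linear copper and perhaps a weak contact with the ether oxygen as further gains. It placed the saddle point fairly early, with real contact between boron and carbon and only a moderate stretch of Cu3-B5.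

The zero is the starting form, in gas-phase electronic energy. The calculation yields a climb of 8.9 kcal/mol to the saddle point. A single initial conformer underlies the barrier. The guess for the barrier, 11.0 kcal/mol, came out 2.1 kcal/mol too high. The second minimum sits 26.8 kcal/mol below the first. The same scale gives 35.7 kcal/mol for the reverse step. The guess of -26.0 kcal/mol for the end minus the start lay 0.8 kcal/mol too high. Zero-point energy is left out of the electronic energies.

In the reactant form Cu3-B5 is 2.04 Å, at the transition state 2.03 Å. The guess for Cu3-B5 at the saddle point, 2.17 Å, ended up 0.14 Å too long. In the reactant form Cu3-C2 is 2.01 Å, at the transition state 1.96 Å, in the product form 2.98 Å. Cu3-C1 is 2.10 Å in the reactant form, 2.04 Å at the saddle point and 1.96 Å in the product form. C1-C2 stands at 1.47 Å at the transition state, against 1.39 Å in the reactant form and 1.54 Å in the product form. In the reactant form Cu3-C4 is 1.96 Å, at the transition state 1.90 Å, in the product form 1.93 Å. In the product form C2-B5 reads 1.56 Å. No length is given for C2-B5 at the saddle point, where the method is less sure.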